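`Cl[C:7]#[N+:6][O-:4].c1coc([C:1]#[N:8])n1>>Cl[c:7]1[n:6][o:4][c:1](-c2ncco2)[n:8]1`

`Cl[C:7]#[N+:6][O-:4].COC[C:1]#[N:8]>>COC[c:1]1[o:4][n:6][c:7](Cl)[n:8]1`

The two reactions drawn here belong to one class: read from left to right, each is a 1,3-dipolar cycloaddition of a nitrile oxide to a cyano group.

The single change between the two structures is the group on C1: an oxazol-2-yl ring in the oxazol-2-yl member, a methoxymethyl group in the methoxymethyl member. That group is bonded directly to C1, the cyano carbon, and C1 is itself an atom that gains a bond. In the oxazol-2-yl member, C1 is attached to the ring carbon that lies between the ring oxygen and the ring nitrogen of a five-membered oxazole. In the methoxymethyl member, C1 is attached to a methylene carbon, and that carbon bears a methoxy oxygen. The partner is the same in both members: a nitrile oxide in which chlorine stands on C7, C7 is triply bonded to N6, which carries a formal positive charge, and N6 is bonded to O4, which carries a formal negative charge. Each cyano group offers the triple bond between C1 and N8. Two bonds form in both reactions: C7-N8 and O4-C1. No bond breaks outright as drawn: C7-N6 and N8-C1, triple bonds in the reactants, become bonds of the new ring. Each product is an oxadiazole, a five-membered ring of one oxygen, two nitrogens and two carbons, with chlorine on C7.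

Both levels use one set of geometries, optimised at B3LYP-D3(BJ)/def2-SVP; no lower barrier is named where the two lie within 1.0 kcal/mol; every barrier below is an electronic energy in the gas phase; the two barriers have the same kind of zero: the separated molecules.

At B3LYP-D3(BJ)/def2-SVP the barrier is 7.5 kcal/mol for the oxazol-2-yl member and 5.4 kcal/mol for the methoxymethyl member; the gap is 2.1 kcal/mol, and the lower barrier is the methoxymethyl member's.

At ωB97M-V/def2-TZVP, the oxazol-2-yl member has a barrier of 10.7 kcal/mol and the methoxymethyl member one of 8.7 kcal/mol, a gap of 2.0 kcal/mol with the methoxymethyl member as the lower.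

Between B3LYP-D3(BJ)/def2-SVP and ωB97M-V/def2-TZVP the two barriers move by +3.2 kcal/mol (the oxazol-2-yl member) and +3.3 kcal/mol (the methoxymethyl member); taken as the methoxymethyl member's barrier less the oxazol-2-yl member's, the gap is -2.1 kcal/mol at B3LYP-D3(BJ)/def2-SVP and -2.0 kcal/mol at ωB97M-V/def2-TZVP, a move of 0.1 kcal/mol.

Taking the counted pairs of the class together, 60 pairs of 45 reactions, the sizes of the moves have these medians: 3.9 kcal/mol for a barrier, 0.3 kcal/mol for a gap; for eight of ten gaps the move is 0.6 kcal/mol or less; where the gap is called at B3LYP-D3(BJ)/def2-SVP, in 44 pairs, the order holds at ωB97M-V/def2-TZVP in 40, turns in none and is too close to call in 4; the count takes in this pair too.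

When a further pair of the class is taken up, the gap at B3LYP-D3(BJ)/def2-SVP carries over to ωB97M-V/def2-TZVP as it is, within 0.6 kcal/mol in eight cases of ten; against a gap's 0.3 kcal/mol, a barrier's own median move is 3.9 kcal/mol: twice as much or more; what is counted is what the change of level does to a pair's gap, not the error of either level.

The gap of this pair moves by 0.1 kcal/mol, which lies within the 0.6 kcal/mol that covers eight cases of ten; the methoxymethyl member has the lower barrier at B3LYP-D3(BJ)/def2-SVP and at ωB97M-V/def2-TZVP alike: the order holds.

How often such an estimate holds was counted on some computed cases of the class; for further cases it may hold less often.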